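`CO[C:4]([CH:5]=[CH2:2])=[CH2:1].COC(=O)[CH:7]=[CH2:3]`

Let us draw the ring of six reacting atoms on the board: C1, C4, C5, C2, C3, C7, and back to C1. Four of them come from the diene `[CH2:2]=[CH:5][C:4](=[CH2:1])OC`, which carries a methoxy group on C4. Two of them, C3 and C7, come from the alkene `[CH2:3]=[CH:7]C(=O)OC`, and C7 bears the ester group.

Now we walk round the ring. C2-C3 forms and C1-C7 forms. C5-C4 rises to a double bond. C2-C5 drops to a single bond, C4-C1 drops to a single bond, and C3-C7 drops to a single bond. We land on the cyclohexene `COC(=O)[C@H]1CCC=C(OC)C1`. The diene is s-cis at the saddle point and the approach is exo.

How high is the barrier for this one saddle point? Before we write anything down we have to ask: high above what, and according to which method? We fix our convention: barriers are counted from the separated molecules; unless something else is named they are given in electronic energy, in the gas phase, at ωB97M-V/def2-TZVP//B3LYP-D3(BJ)/def2-SVP.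

With that settled, the climb comes out as a 19.9 kcal/mol barrier in electronic energy above the separated molecules at ωB97M-V/def2-TZVP//B3LYP-D3(BJ)/def2-SVP in the gas phase.

What happens if we move the starting point of the count? The same saddle point then shows a 22.9 kcal/mol barrier in electronic energy above the complex of the two partners at ωB97M-V/def2-TZVP//B3LYP-D3(BJ)/def2-SVP in the gas phase.

How far apart are the two zeros at the level that gave us the geometries? There, counted from the complex of the two partners the barrier in electronic energy at B3LYP-D3(BJ)/def2-SVP in the gas phase is 4.6 kcal/mol higher than counted from the separated molecules. One caution: in a basis of this size each partner borrows the other's basis functions once the two are close, which lowers the complex and the transition state by a few kcal/mol against the separated molecules (basis-set superposition).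

Next we keep every geometry as it is and ask what other methods make of it. Side by side, keeping the structures of the saddle point and of the minima on both sides as B3LYP-D3(BJ)/def2-SVP gave them, the barrier in electronic energy above the separated molecules in the gas phase is 12.9 kcal/mol at B3LYP-D3(BJ)/def2-SVP, 18.8 kcal/mol at M06-2X/def2-TZVP, 10.8 kcal/mol at PBE0-D3(BJ)/def2-SVP and 19.9 kcal/mol at ωB97M-V/def2-TZVP.

We can also write these entries as shifts. In one direction, set against B3LYP-D3(BJ)/def2-SVP, M06-2X/def2-TZVP//B3LYP-D3(BJ)/def2-SVP raises the barrier, counted from the separated molecules, by 5.9 kcal/mol, both in electronic energy in the gas phase. In the other direction, set against B3LYP-D3(BJ)/def2-SVP, PBE0-D3(BJ)/def2-SVP//B3LYP-D3(BJ)/def2-SVP lowers the barrier, counted from the separated molecules, by 2.1 kcal/mol, both in electronic energy in the gas phase.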